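I look at the drawing first: `COC(=O)C[C:9](C)([CH3:4])[N+:8](=[O:6])[O-:1]>>COC(=O)C[C:9](C)=[CH2:4].[N:8](=[O:6])[OH:1]`. C9 carries the nitro group through N8. It also carries two methyl groups, and C4 is one of them. The fourth group on C9 is a methylene that leads to the methyl ester group. H4 sits on C4. O1 is the oxygen drawn with the negative charge. So H4 has to leave C4 and pass to O1. H4-O1 forms. H4-C4 breaks. C9-N8 breaks. C4-C9 rises to a double bond. The ester group is drawn alike on both sides, so I set it aside.

As drawn, from left to right, this step is a five-centre loss of nitrous acid from a nitroalkane.

Now I want the height of this step. I fix the geometries first. The saddle point and the minima on both sides were optimised at B3LYP-D3(BJ)/def2-SVP, and each other level here is a single point on those geometries. Three things are open. How high is the barrier at each level? What does the reaction energy come to? How far apart do the levels put the barrier? The level is B3LYP-D3(BJ)/def2-SVP in the gas phase, the energies are given in electronic energy and a barrier is counted from the reactant at its lowest located minimum, unless something else is named. I start at the geometry's own level, where the step costs a 43.6 kcal/mol barrier above the reactant at its lowest located minimum, in electronic energy at B3LYP-D3(BJ)/def2-SVP in the gas phase. Next comes a 42.7 kcal/mol barrier above the reactant at its lowest located minimum, in electronic energy at B3LYP/def2-SVP//B3LYP-D3(BJ)/def2-SVP in the gas phase. The third level brings a 46.7 kcal/mol barrier above the reactant at its lowest located minimum, in electronic energy at PBE0-D3(BJ)/def2-SVP//B3LYP-D3(BJ)/def2-SVP in the gas phase.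

Now I turn to the far end of the step, with the alkene and the nitrous acid apart. I take the levels in the same order. The first entry is a 28.7 kcal/mol reaction energy between the separate, relaxed molecules of the two sides, in electronic energy at B3LYP-D3(BJ)/def2-SVP in the gas phase. The second is a 23.2 kcal/mol reaction energy between the separate, relaxed molecules of the two sides, in electronic energy at B3LYP/def2-SVP//B3LYP-D3(BJ)/def2-SVP in the gas phase. The third is a 33.9 kcal/mol reaction energy between the separate, relaxed molecules of the two sides, in electronic energy at PBE0-D3(BJ)/def2-SVP//B3LYP-D3(BJ)/def2-SVP in the gas phase.

Now I hold the barriers against each other, with the geometry's own level as the reference. Set against B3LYP-D3(BJ)/def2-SVP, B3LYP/def2-SVP//B3LYP-D3(BJ)/def2-SVP moves the barrier, counted from the reactant at its lowest located minimum, by 0.9 kcal/mol: the two values count as about the same; both barriers are in electronic energy in the gas phase. I take the remaining level in the same way: set against B3LYP-D3(BJ)/def2-SVP, PBE0-D3(BJ)/def2-SVP//B3LYP-D3(BJ)/def2-SVP raises the barrier, counted from the reactant at its lowest located minimum, by 3.1 kcal/mol; both barriers are in electronic energy in the gas phase.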